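`Br[C:5]#[N+:7][O-:3].C[C:9](c1ccc(Cl)cc1)=[CH2:8]`

I start with what is drawn. Bromine sits on C5, the carbon end of the dipole. N7 stands next to C5, and O3 closes the chain. C9 carries a methyl group and a benzene ring with chlorine at the para position. C8 is a bare methylene end.

I write the step out: `Br[C:5]#[N+:7][O-:3].C[C:9](c1ccc(Cl)cc1)=[CH2:8]>>C[C@:9]1(c2ccc(Cl)cc2)[C:5](Br)=[N:7][O:3][CH2:8]1`. As drawn, from left to right, this step is a 1,3-dipolar cycloaddition of a nitrile oxide to an alkene.

C5-C9 forms. O3-C8 forms. C9-C8 drops to a single bond, and C5-N7 drops from a triple to a double bond. The product ring holds five atoms: C9, C5, N7, O3 and C8.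

How high is the climb? The forecaster reasoned that the bromine would lower the empty orbital of the dipole. It thought that this would help the interaction with the alkene. The forecaster judged that the chlorine would reduce the donor strength of the alkene slightly. It expected the substitution at C9 to raise the barrier somewhat.

What about the far end of the path? The forecaster reasoned that two pi bonds would give way to two new sigma bonds. It expected a strongly exothermic step, trimmed a little by the lost conjugation between alkene and aryl ring.

I need a convention before any number. Unless something else is named, barriers are counted from the separated molecules and given in electronic energy, in the gas phase, at ωB97M-V/def2-TZVP//B3LYP-D3(BJ)/def2-SVP.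

The calculation gives a barrier of 10.8 kcal/mol in electronic energy above the separated molecules at ωB97M-V/def2-TZVP//B3LYP-D3(BJ)/def2-SVP in the gas phase. On this saddle point, the blind forecast of 12.0 kcal/mol for the barrier in electronic energy above the separated molecules at ωB97M-V/def2-TZVP//B3LYP-D3(BJ)/def2-SVP in the gas phase proved 1.2 kcal/mol too high, which counts as a hit.

Now I walk through the kinds of energy. Zero-point energy is the vibrational energy that a molecule keeps even at absolute zero. Adding it, I reach a barrier of 11.5 kcal/mol in electronic energy with zero-point energy above the separated molecules at ωB97M-V/def2-TZVP//B3LYP-D3(BJ)/def2-SVP in the gas phase. Enthalpy brings a barrier of 10.7 kcal/mol in enthalpy above the separated molecules at ωB97M-V/def2-TZVP//B3LYP-D3(BJ)/def2-SVP in the gas phase. Next I take a barrier of 24.2 kcal/mol in free energy (harmonic, 1 atm) above the separated molecules at ωB97M-V/def2-TZVP//B3LYP-D3(BJ)/def2-SVP in the gas phase. Treating the low modes differently, I arrive at a barrier of 24.3 kcal/mol in free energy (low modes after Grimme, 1 atm) above the separated molecules at ωB97M-V/def2-TZVP//B3LYP-D3(BJ)/def2-SVP in the gas phase. Changing the standard state, I write down a barrier of 22.3 kcal/mol in free energy (harmonic, 1 M) above the separated molecules at ωB97M-V/def2-TZVP//B3LYP-D3(BJ)/def2-SVP in the gas phase. The same change with the Grimme treatment yields a barrier of 22.4 kcal/mol in free energy (low modes after Grimme, 1 M) above the separated molecules at ωB97M-V/def2-TZVP//B3LYP-D3(BJ)/def2-SVP in the gas phase.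

Next I keep the structures and change the method. With the saddle point and the minima on both sides kept as optimised at B3LYP-D3(BJ)/def2-SVP, the barrier in electronic energy above the separated molecules in the gas phase comes to 5.9 kcal/mol at B3LYP-D3(BJ)/def2-SVP, 12.9 kcal/mol at B3LYP/6-31G(d), 3.3 kcal/mol at B3LYP-D3(BJ)/6-31G(d), 8.1 kcal/mol at B3LYP-D3(BJ)/def2-TZVP and 10.8 kcal/mol at ωB97M-V/def2-TZVP.

I take the shifts one at a time. Set against B3LYP-D3(BJ)/def2-SVP, B3LYP/6-31G(d)//B3LYP-D3(BJ)/def2-SVP raises the barrier, counted from the separated molecules, by 7.0 kcal/mol; both barriers are in electronic energy in the gas phase. Then, set against B3LYP-D3(BJ)/def2-SVP, B3LYP-D3(BJ)/6-31G(d)//B3LYP-D3(BJ)/def2-SVP lowers the barrier, counted from the separated molecules, by 2.6 kcal/mol; both barriers are in electronic energy in the gas phase. And set against B3LYP-D3(BJ)/def2-SVP, B3LYP-D3(BJ)/def2-TZVP//B3LYP-D3(BJ)/def2-SVP raises the barrier, counted from the separated molecules, by 2.2 kcal/mol; both barriers are in electronic energy in the gas phase.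

Solvent comes last. For acetonitrile, at B3LYP-D3(BJ)/def2-SVP, in electronic energy, a conductor-like polarizable continuum model of acetonitrile in place of the gas phase raises the barrier, counted from the separated molecules, by 1.8 kcal/mol. Turning to toluene, at B3LYP-D3(BJ)/def2-SVP, in electronic energy, a conductor-like polarizable continuum model of toluene in place of the gas phase moves the barrier, counted from the separated molecules, by 1.0 kcal/mol: the two values count as about the same. Staying with toluene, at B3LYP-D3(BJ)/def2-SVP, in electronic energy, the SMD (solvation model based on density) continuum model of toluene in place of the gas phase raises the barrier, counted from the separated molecules, by 1.1 kcal/mol.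

Now I follow the step to its end. I note a reaction energy that comes to -39.9 kcal/mol in electronic energy between the minima at the two ends of the path at B3LYP-D3(BJ)/def2-SVP in the gas phase. I also have a reaction energy that comes to -49.6 kcal/mol in electronic energy between the minima at the two ends of the path at ωB97M-V/def2-TZVP//B3LYP-D3(BJ)/def2-SVP in the gas phase. The calculation adds a reaction energy that comes to -55.0 kcal/mol in electronic energy between the separate, relaxed molecules of the two sides at ωB97M-V/def2-TZVP//B3LYP-D3(BJ)/def2-SVP in the gas phase. The blind forecast of -46.0 kcal/mol for the reaction energy in electronic energy between the separate, relaxed molecules of the two sides at ωB97M-V/def2-TZVP//B3LYP-D3(BJ)/def2-SVP in the gas phase proved 9.0 kcal/mol too high.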